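`N[C:9](N)=[CH:8][C:7](=[O:1])[NH2:6]`

Two unlabelled amino groups sit on C9 of the reactant `N[C:9](N)=[CH:8][C:7](=[O:1])[NH2:6]`, and a double bond joins C9 to C8, which bears one hydrogen. Next to C8 stands C7, the carbon of a primary amide: it carries the carbonyl oxygen O1 and the nitrogen N6, which bears two hydrogens. C9 and C7 are the two ends of a three-carbon chain with C8 in the middle, and both ends bear nitrogen: two amino groups on C9, one on C7. The step runs from this molecule to its isomer `N[C:9](N)([CH:8]=[C:7]=[O:1])[NH2:6]`. What is called its class here: steps of two public data sets, computed anew, whose bonds form, break and change in order between the same elements and in the same pattern as this one's.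

The nitrogen N6 is the atom that changes partners: it starts on C7 and ends on C9, with its two hydrogens still on it. C9-N6 forms, a new bond to the carbon that already carries the two unlabelled amino groups. C7-N6 breaks, and the amide link is lost. Along the chain, C9-C8 drops to a single bond and C7-C8 rises to a double bond. O1 is drawn with a double bond to C7 on both sides of the arrow, and no hydrogen changes its atom. Both structures are drawn without formal charges, and one molecule gives one molecule. C9 now bears three amino groups, and C7, left with no nitrogen, is bonded to C8 and O1 alone: the product is a ketene. At the saddle point four of the five labelled atoms form a ring, and a bond that changes only in its computed order, C7-O1, lies outside it.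

Barriers from the minimum at the reactant end of the path, in electronic energy, in the gas phase, on geometries optimised at B3LYP-D3(BJ)/def2-SVP. 48.0 kcal/mol at M06-2X/def2-TZVP, 46.3 kcal/mol at ωB97M-V/def2-TZVP: this step's barrier moves by -1.7 kcal/mol between the two. Of its class 181 steps are computed alike: for them that move has a median of -1.5 kcal/mol, and eight of ten lie between -2.2 kcal/mol and -0.9 kcal/mol: this step lies inside that span. For a next step of this class computed alike: add the class's median to the barrier at M06-2X/def2-TZVP and allow for 0.7 kcal/mol: in eight of ten or more of these steps the sum lay that near the barrier at ωB97M-V/def2-TZVP. This step's own sum, 46.5 kcal/mol, misses its barrier at ωB97M-V/def2-TZVP by 0.2 kcal/mol: within the allowance; without the median added the miss is 1.7 kcal/mol; this step is itself among the 181 steps counted.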